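Six bonds change in `O=[C:8]=[CH:7]/[CH:5]=[CH:6]\[CH:3]=[CH2:1]>>O=[C:8]1[CH2:1][CH:3]=[CH:6][CH:5]=[CH:7]1`. C8-C1 forms. C7-C5 rises to a double bond, and so does C6-C3. C8-C7 drops to a single bond, as do C5-C6 and C3-C1. The open chain carries the oxygen on C8 at one end and a methylene end at C1. The product holds a six-membered ring, and the oxygen stays on C8 as a carbonyl group.

The step drawn here, read from left to right, is a six-electron ring closure of a dienylketene to a cyclohexa-2,4-dienone.

How high is the barrier of this step, and which number carries that name? One saddle point can be quoted in several ways, each of them correct. How far apart do those numbers lie?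

Barriers are counted from the reactant at its lowest located minimum; unless something else is named they are given in electronic energy, in the gas phase, at ωB97M-V/def2-TZVP//B3LYP-D3(BJ)/def2-SVP. In the calculation, the step has a barrier of 13.8 kcal/mol in electronic energy above the reactant at its lowest located minimum at ωB97M-V/def2-TZVP//B3LYP-D3(BJ)/def2-SVP in the gas phase.

What becomes of that figure when the bare electronic energy gives way to the other kinds? Zero-point energy comes in next, and the step then shows a barrier of 13.7 kcal/mol in electronic energy with zero-point energy above the reactant at its lowest located minimum at ωB97M-V/def2-TZVP//B3LYP-D3(BJ)/def2-SVP in the gas phase. For the enthalpy, the climb comes out as a barrier of 12.9 kcal/mol in enthalpy above the reactant at its lowest located minimum at ωB97M-V/def2-TZVP//B3LYP-D3(BJ)/def2-SVP in the gas phase. The free energy brings a barrier of 15.0 kcal/mol in free energy (harmonic, 1 atm) above the reactant at its lowest located minimum at ωB97M-V/def2-TZVP//B3LYP-D3(BJ)/def2-SVP in the gas phase.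

How are the soft vibrations to be handled? The treatment of low modes after Grimme places the entropy of each vibration between that of a harmonic oscillator and that of a free rotor, nearer the rotor the softer the vibration is, while zero-point energy and enthalpy stay harmonic. Treated that way, the step has a barrier of 14.8 kcal/mol in free energy (low modes after Grimme, 1 atm) above the reactant at its lowest located minimum at ωB97M-V/def2-TZVP//B3LYP-D3(BJ)/def2-SVP in the gas phase.

What remains among the kinds of energy is the standard state. With the other standard state, the harmonic treatment gives a barrier of 15.0 kcal/mol in free energy (harmonic, 1 M) above the reactant at its lowest located minimum at ωB97M-V/def2-TZVP//B3LYP-D3(BJ)/def2-SVP in the gas phase. The treatment of low modes gives a barrier of 14.8 kcal/mol in free energy (low modes after Grimme, 1 M) above the reactant at its lowest located minimum at ωB97M-V/def2-TZVP//B3LYP-D3(BJ)/def2-SVP in the gas phase.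

Do the same structures give the same barrier at other levels of theory? With the saddle point and the minima on both sides kept as optimised at B3LYP-D3(BJ)/def2-SVP, the barrier in electronic energy above the reactant at its lowest located minimum in the gas phase comes to 11.3 kcal/mol at B3LYP-D3(BJ)/def2-SVP, 12.6 kcal/mol at B3LYP-D3(BJ)/def2-TZVP, 14.5 kcal/mol at M06-2X/def2-TZVP, 10.4 kcal/mol at PBE0-D3(BJ)/def2-SVP and 13.8 kcal/mol at ωB97M-V/def2-TZVP.

Each of these can now be held against the level that made the geometries. Taking the same functional to begin with, set against B3LYP-D3(BJ)/def2-SVP, B3LYP-D3(BJ)/def2-TZVP//B3LYP-D3(BJ)/def2-SVP raises the barrier, counted from the reactant at its lowest located minimum, by 1.3 kcal/mol, both in electronic energy in the gas phase. Next, set against B3LYP-D3(BJ)/def2-SVP, M06-2X/def2-TZVP//B3LYP-D3(BJ)/def2-SVP raises the barrier, counted from the reactant at its lowest located minimum, by 3.2 kcal/mol, both in electronic energy in the gas phase. Lastly, set against B3LYP-D3(BJ)/def2-SVP, PBE0-D3(BJ)/def2-SVP//B3LYP-D3(BJ)/def2-SVP moves the barrier, counted from the reactant at its lowest located minimum, by 0.9 kcal/mol, which counts as about the same, both in electronic energy in the gas phase.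

Where does the step lead, once the ring has closed? The step carries a -30.0 kcal/mol reaction energy in electronic energy between the minima at the two ends of the path at ωB97M-V/def2-TZVP//B3LYP-D3(BJ)/def2-SVP in the gas phase. The same path shows a -29.5 kcal/mol reaction energy in electronic energy between the minima at the two ends of the path at B3LYP-D3(BJ)/def2-SVP in the gas phase.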